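A: Start with the drawn ring. The ring in `C[C@@:4]1(c2ccncc2)[CH2:8][C:3](=O)[O:7]1` has four atoms. C4 carries a methyl group and a pyridyl ring, and it is bonded to O7 and to C8. C8 is a methylene group. C3 bears a doubly bonded oxygen and is bonded to C8 and O7.

B: What can that ring do?

A: It can split across in two ways. In the loss of a ketene, C8-C4 and O7-C3 break, while C8-C3 and C4-O7 rise to double bonds. The products are `C[C:4](=[O:7])c1ccncc1` and `[CH2:8]=[C:3]=O`. In the loss of carbon dioxide, C8-C3 and C4-O7 break, while C8-C4 and O7-C3 rise to double bonds. The products are `C=C(C)c1ccncc1` and `O=C=O`.

B: Each path breaks the pair of ring bonds that the other path keeps, then. What would one expect from the structures alone, starting with carbon dioxide?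

A: The forecaster reasoned that C4-O7 would be a polarized, weak bond. It expected that positive charge at C4 would spread over the methyl group and the pyridyl ring. It expected that negative charge would sit on the departing oxygen. The forecaster judged that carbon dioxide would be a very stable fragment.

B: And the ketene path?

A: There the forecaster reasoned that a bond between two saturated carbons would have to cleave. It expected that cation-like character would have to develop at C3, and it judged that a poor site for such character. It thought that ketene would be a far less stable fragment than carbon dioxide.

B: Where did that reasoning end?

A: The forecaster expected that the barrier on the carbon dioxide path would lie below the other, and it guessed a size for the gap as well. What follows is electronic energy at ωB97M-V/def2-TZVP on geometries from B3LYP-D3(BJ)/def2-SVP in the gas phase wherever nothing else is named, with each barrier counted from the reactant at its lowest located minimum. On the order of the two paths, the blind forecast that the loss of carbon dioxide path would have the lower barrier holds: the barrier in electronic energy above the reactant at its lowest located minimum at ωB97M-V/def2-TZVP//B3LYP-D3(BJ)/def2-SVP in the gas phase on the loss of a ketene path, 55.3 kcal/mol, is higher than that on the loss of carbon dioxide path, 39.5 kcal/mol. The blind forecast of 12.0 kcal/mol for the gap by which the loss of carbon dioxide path would lie below the other, both barriers taken in electronic energy above the reactant at its lowest located minimum at ωB97M-V/def2-TZVP//B3LYP-D3(BJ)/def2-SVP in the gas phase, came out 3.8 kcal/mol too small.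

B: Now the transition states. How far have the breaking bonds come on the ketene path?

A: By bond order is meant the Wiberg bond order in the IAO basis, at B3LYP-D3(BJ)/def2-SVP. In the calculation, C8-C4 has covered 70% of the way to its product bond order at the transition state of the loss of a ketene path, and O7-C3 has covered 45% of the way to its product bond order. Put as a single statement, C8-C4 is further along than O7-C3 at the transition state of the loss of a ketene path.

B: And on the carbon dioxide path, where the other pair of ring bonds breaks?

A: Here C4-O7 has covered 82% of the way to its product bond order at the transition state of the loss of carbon dioxide path, and C8-C3 has covered 35% of the way to its product bond order. In the same terms, at the transition state of the loss of carbon dioxide path, C4-O7 is further along than C8-C3.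

B: Put the two barriers next to each other. What does the comparison come to?

A: The loss of carbon dioxide path is favoured over the loss of a ketene path, of the paths computed, and the barrier in electronic energy above the reactant at its lowest located minimum at ωB97M-V/def2-TZVP//B3LYP-D3(BJ)/def2-SVP in the gas phase of the loss of a ketene path lies 15.8 kcal/mol above that of the loss of carbon dioxide path.

B: What sets the two saddle points apart? Take the overall progress of the breaking bonds.

A: The mean share of their change in bond order that the two breaking bonds have made at the transition state of the loss of carbon dioxide path, 58%, and that at the transition state of the loss of a ketene path, 57%, are about the same.

B: How evenly do the two breaking bonds share that progress?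

A: The synchronicity at the transition state of the loss of a ketene path, 0.78, is larger than that at the transition state of the loss of carbon dioxide path, 0.61.

B: Where does each saddle point sit along its path?

A: In both optimised structures the answer is plain: the transition state is central in both paths.

B: And the fragments at the far end of each path?

A: For the separated products, the reaction energy in electronic energy between the separate, relaxed molecules of the two sides at ωB97M-V/def2-TZVP//B3LYP-D3(BJ)/def2-SVP in the gas phase on the loss of carbon dioxide path, -7.5 kcal/mol, is lower than that on the loss of a ketene path, 27.9 kcal/mol.

B: How do the two barriers look with the energies from the geometry calculations themselves?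

A: There, the barrier in electronic energy above the reactant at its lowest located minimum at B3LYP-D3(BJ)/def2-SVP in the gas phase on the loss of carbon dioxide path, 33.8 kcal/mol, is lower than that on the loss of a ketene path, 48.6 kcal/mol.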